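I start with the drawing: `[CH:4]#[N+:9][O-:5].CSC1=CC(=O)[CH:2]=[CH:3]C1=O>>CSC1=CC(=O)[C@@H:2]2[CH:4]=[N:9][O:5][C@@H:3]2C1=O`. On the left, the small partner is a chain of three heavy atoms. C4 carries one hydrogen and a triple bond to N9. N9 holds the plus charge, and O5, bonded to N9, holds the minus charge. The other partner is a six-membered ring with two carbonyl groups. C2 and C3 share a double bond, and each carries one hydrogen. Each of them stands next to a ring carbonyl carbon. The methylthio group sits on the ring carbon on the other side of the carbonyl carbon next to C3.

Now the right side. C4 is bonded to C2, and O5 is bonded to C3. So two bonds form: C4-C2 and O5-C3. C2-C3 drops to a single bond, and C4-N9 drops to a double bond. A new ring of five atoms closes, and it shares C2 and C3 with the six-membered ring. The methylthio group and both carbonyl groups stay where they are drawn.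

The step drawn here, read from left to right, is a 1,3-dipolar cycloaddition of a nitrile oxide to an alkene.

Two things stay open: where the transition state lies, and whether the new bonds change together. I fix my terms for the path: here the level is B3LYP-D3(BJ)/def2-SVP in the gas phase, energies are told in electronic energy and a barrier is measured from the complex of the two partners, save where something else is named. Bond orders are Wiberg bond orders in the IAO basis.

I follow C4-C2 and O5-C3 from the reactant end. The point at 23% of the stretch of the path in which the bonds change has an electronic energy at B3LYP-D3(BJ)/def2-SVP in the gas phase of 12.1 kcal/mol above the complex of the two partners, with 2.25 Å for C4-C2 (bond order 0.21), 2.44 Å for O5-C3 (0.13).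

Where does the transition state lie? 33% of the stretch of the path in which the bonds change lies before the transition state.

How high is it? The calculation gives a barrier that comes to 13.1 kcal/mol in electronic energy above the complex of the two partners at B3LYP-D3(BJ)/def2-SVP in the gas phase. Beside it stands a barrier that comes to 16.1 kcal/mol in electronic energy above the complex of the two partners at ωB97M-V/def2-TZVP//B3LYP-D3(BJ)/def2-SVP in the gas phase.

How far have the two forming bonds come at the transition state? At the transition state the two forming bonds stand, on average, at 28% of their change in bond order; under 40% counts as early and over 60% as late, so it is early; the per cent of the stretch measures something else, the place on the way.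

Do C4-C2 and O5-C3 change together or one after the other? Along the path O5-C3 lags behind C4-C2. C4-C2 has made half of its change by 42% of the stretch of the path in which the bonds change, and O5-C3 has made half of its change by 60% of that stretch. The path runs in one stage.

I keep my eye on C4-C2 and O5-C3. The point at 73% of the stretch of the path in which the bonds change has an electronic energy at B3LYP-D3(BJ)/def2-SVP in the gas phase of 6.6 kcal/mol below the complex of the two partners, with 1.59 Å for C4-C2 (bond order 0.88), 2.00 Å for O5-C3 (0.58). The point at 73% of that stretch is not the path's end: its energy stands 20.7 kcal/mol above the minimum at the product end of the path. The calculation gives a -27.3 kcal/mol reaction energy in electronic energy between the minima at the two ends of the path at B3LYP-D3(BJ)/def2-SVP in the gas phase. B3LYP-D3(BJ)/def2-SVP puts this step's reaction energy too high: on the same geometries ωB97M-V/def2-TZVP gives -36.2 kcal/mol.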